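Two molecules, one ring to build: `CCC[N-:6]/[N+:1](C)=[N:3]/C.Cl[C:5]#[CH:8]>>CCC[N:6]1[N:1](C)[N:3](C)[CH:8]=[C:5]1Cl`. I read the groups on the reacting atoms. N6 carries the propyl group and the formal negative charge. N1 carries a methyl group and the formal positive charge. N3 carries a methyl group and is double-bonded to N1. On the other partner, C5 carries the chlorine and C8 carries the hydrogen.

Now I pair the ends. N3 must reach C8. N6 must reach C5. Two bonds form, N3-C8 and N6-C5, while N3-N1 drops to a single bond and C5-C8 drops from a triple to a double bond. The product is a five-membered ring, with the chlorine still on its carbon.

The step drawn here, read from left to right, is a 1,3-dipolar cycloaddition of an azimine to an alkyne.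

My questions are plain. How high is the barrier? From where do I count it? How far does the number move when I change the method or the surroundings?

I need an energy now, so I fix the convention: energies are given in electronic energy at ωB97M-V/def2-TZVP//B3LYP-D3(BJ)/def2-SVP in the gas phase, unless something else is named, and a barrier is counted from the separated molecules. The saddle point of this step carries a barrier of 17.3 kcal/mol in electronic energy above the separated molecules at ωB97M-V/def2-TZVP//B3LYP-D3(BJ)/def2-SVP in the gas phase.

Next I move the zero. The two partners can also meet in a complex, and that minimum is a starting point of its own. The same saddle point then carries a barrier of 19.7 kcal/mol in electronic energy above the complex of the two partners at ωB97M-V/def2-TZVP//B3LYP-D3(BJ)/def2-SVP in the gas phase. How far apart do the two zeros lie with the method that built the geometries? Counted from the complex of the two partners the barrier in electronic energy at B3LYP-D3(BJ)/def2-SVP in the gas phase is 3.8 kcal/mol higher than counted from the separated molecules. Keep basis-set superposition in mind: with a double-zeta basis, partners that sit close use each other's basis functions, so the complex and the saddle point both come out a few kcal/mol too low relative to the separated molecules.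

Now I hold the structures still and change the method. With the saddle point and the minima on both sides kept as optimised at B3LYP-D3(BJ)/def2-SVP, the barrier in electronic energy above the separated molecules in the gas phase comes to 13.3 kcal/mol at B3LYP-D3(BJ)/def2-SVP, 19.7 kcal/mol at B3LYP/6-31G(d), 18.0 kcal/mol at M06-2X/def2-TZVP, 15.3 kcal/mol at PBE0-D3(BJ)/def2-TZVP and 17.3 kcal/mol at ωB97M-V/def2-TZVP. I take the shifts one at a time. Going from B3LYP-D3(BJ)/def2-SVP to B3LYP/6-31G(d)//B3LYP-D3(BJ)/def2-SVP, in electronic energy in the gas phase, raises the barrier, counted from the separated molecules, by 6.4 kcal/mol. Next in the row, going from B3LYP-D3(BJ)/def2-SVP to M06-2X/def2-TZVP//B3LYP-D3(BJ)/def2-SVP, in electronic energy in the gas phase, raises the barrier, counted from the separated molecules, by 4.7 kcal/mol. Last in the row, going from B3LYP-D3(BJ)/def2-SVP to PBE0-D3(BJ)/def2-TZVP//B3LYP-D3(BJ)/def2-SVP, in electronic energy in the gas phase, raises the barrier, counted from the separated molecules, by 2.0 kcal/mol.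

The surroundings come last. I wrap the molecules in a continuum, one solvent at a time. Going from the gas phase to a conductor-like polarizable continuum model of acetonitrile at B3LYP-D3(BJ)/def2-SVP, in electronic energy, raises the barrier, counted from the separated molecules, by 2.0 kcal/mol. With a second model of that solvent, going from the gas phase to the SMD (solvation model based on density) continuum model of acetonitrile at B3LYP-D3(BJ)/def2-SVP, in electronic energy, moves the barrier, counted from the separated molecules, by 0.6 kcal/mol, which counts as about the same. Then I turn to the other solvent. Going from the gas phase to a conductor-like polarizable continuum model of toluene at B3LYP-D3(BJ)/def2-SVP, in electronic energy, raises the barrier, counted from the separated molecules, by 1.1 kcal/mol. With its second model, going from the gas phase to the SMD (solvation model based on density) continuum model of toluene at B3LYP-D3(BJ)/def2-SVP, in electronic energy, moves the barrier, counted from the separated molecules, by 0.3 kcal/mol, which counts as about the same.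

Where does the step lead? I go to the closed ring.

The step shows a reaction energy in electronic energy between the minima at the two ends of the path at B3LYP-D3(BJ)/def2-SVP in the gas phase that comes to -49.4 kcal/mol. It has a reaction energy in electronic energy between the minima at the two ends of the path at ωB97M-V/def2-TZVP//B3LYP-D3(BJ)/def2-SVP in the gas phase that comes to -50.8 kcal/mol.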